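A four-membered ring stands at the start of both paths: `C[C:7]1=[CH:5][C:8](=O)[C@@H:9]1c1ccco1` on the Z-alkene path and `C[C:7]1=[CH:5][C:8](=O)[C@H:9]1c1ccco1` on the E-alkene path. These are mirror images, and either enantiomer can take either path. C7 carries a methyl group and a double bond to C5, and C5 carries one hydrogen. C8 is the carbonyl carbon, bonded to both C5 and C9. C9 is the one saturated ring carbon. It bears a hydrogen and a furyl group, joined through the furan carbon next to the ring oxygen.

Which bonds change? The same set changes on both paths. C8-C9 breaks and the ring opens. C7-C9 rises to a double bond, C8-C5 rises to a double bond, and C5-C7 drops to a single bond. C8 ends as the central carbon of a ketene.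

What separates the two paths, then? The Z-alkene path is `C[C:7]1=[CH:5][C:8](=O)[C@@H:9]1c1ccco1>>C/[C:7]([CH:5]=[C:8]=O)=[CH:9]/c1ccco1`, and the E-alkene path is `C[C:7]1=[CH:5][C:8](=O)[C@H:9]1c1ccco1>>C/[C:7]([CH:5]=[C:8]=O)=[CH:9]\c1ccco1`. The hydrogen and the furyl group on C9 take opposite places on the new C7-C9 double bond in the two products.

What can the structures say about the two barriers? The forecaster pictured the furyl group swinging away from the forming ketene on the E-alkene path and toward it on the Z-alkene path. It reasoned that the filled π system of the group would repel the occupied orbital of the breaking C8-C9 bond during inward rotation. The forecaster argued that inward rotation would also press the ring against C8 and its oxygen. The forecaster judged that the E-alkene path would have the lower barrier, and it guessed a definite size for the gap.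

Energies are given in electronic energy at ωB97M-V/def2-TZVP//B3LYP-D3(BJ)/def2-SVP in the gas phase, unless something else is named, and a barrier is counted from the minimum at the reactant end of the path. The blind forecast that the E-alkene path would have the lower barrier holds: the barrier in electronic energy above the minimum at the reactant end of the path at ωB97M-V/def2-TZVP//B3LYP-D3(BJ)/def2-SVP in the gas phase on the Z-alkene path, 29.6 kcal/mol, is higher than that on the E-alkene path, 24.1 kcal/mol. On the size of the difference, the blind forecast of 5.0 kcal/mol for the gap by which the E-alkene path would lie below the other, both barriers taken in electronic energy above the minimum at the reactant end of the path at ωB97M-V/def2-TZVP//B3LYP-D3(BJ)/def2-SVP in the gas phase, came out 0.5 kcal/mol too small, which counts as a hit.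

In the calculation, the barrier in electronic energy above the minimum at the reactant end of the path at ωB97M-V/def2-TZVP//B3LYP-D3(BJ)/def2-SVP in the gas phase of the Z-alkene path lies 5.5 kcal/mol above that of the E-alkene path. The E-alkene path is favoured over the Z-alkene path, of the paths computed.

What do the two transition states look like? Bond orders are Wiberg bond orders in the IAO basis and charges are IAO charges, at B3LYP-D3(BJ)/def2-SVP. At the breaking bond, the two paths are about the same in the share of its change in bond order that C8-C9 has made and the charge on C9, all at the transition state.

The next atom to read is C8, the carbonyl carbon. The optimised structures carry 0.41 e on C8 at the Z-alkene transition state and 0.39 e on C8 at the E-alkene transition state.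

Now the two products, each at the far end of its path. The reaction energy in electronic energy between the minima at the two ends of the path at ωB97M-V/def2-TZVP//B3LYP-D3(BJ)/def2-SVP in the gas phase on the Z-alkene path, -1.3 kcal/mol, is lower than that on the E-alkene path, 0.2 kcal/mol.

One more pair of barriers comes from the method that supplied the geometries. The Z-alkene path has a barrier of 25.6 kcal/mol in electronic energy above the minimum at the reactant end of the path at B3LYP-D3(BJ)/def2-SVP in the gas phase on the Z-alkene path. The E-alkene path comes to a barrier of 19.1 kcal/mol in electronic energy above the minimum at the reactant end of the path at B3LYP-D3(BJ)/def2-SVP in the gas phase on the E-alkene path.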